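A: The forecaster could see the structures, the bonds that change, the level and the medium; it could see no number of the calculation. The reaction as drawn is `C[N:5](O)[CH2:1][C:9](C)(C)[C:4]#N>>C[C:9](C)=[CH2:1].C[N:5](O)[C:4]#N`.

B: What can anyone read off those structures?

A: N5 carries a methyl group and a hydroxyl group and is bonded to C1. C1 is a methylene carbon bonded to C9, and C9 bears two methyl groups and the cyano group through C4. N5-C4 forms, C9-C4 breaks, C1-N5 breaks and C9-C1 rises to a double bond. So the cyano group passes from C9 to N5 and an alkene leaves. The reacting atoms form a ring of four atoms at the transition state.

B: How did the forecaster reason from there?

A: It reasoned that the lone pair on N5 would attack the electrophilic carbon C4. It thought that the lone pair could engage the triple bond directly, so the step should escape the full penalty of a forbidden four-centre process. The forecaster argued that a nearly linear cyano group in a ring of four atoms would remain a severe burden.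

B: What did it make of the substituents?

A: The forecaster reasoned that the two methyl groups on C9 would encourage C9-C4 to stretch, and that C9 would tolerate developing positive character. It thought that the hydroxyl on N5 would make N5 a weaker nucleophile, and that this would slow the attack on C4. It reasoned that the same hydroxyl would make the amine a better leaving group from C1.

B: And what figures came out of all that?

A: The forecaster concluded that the barrier should lie in the range of concerted fragmentations through a ring of this kind. It expected C9-C4 to be stretched well beyond a normal single bond. It expected N5-C4 to be still long. It expected a central transition state, roughly midway between reactant and products.

B: Then to the calculation. How high is the climb, and from where do we count it?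

A: Barriers are counted from the minimum at the reactant end of the path; unless something else is named they are given in electronic energy, in the gas phase, at ωB97M-V/def2-TZVP//B3LYP-D3(BJ)/def2-SVP. The barrier in electronic energy above the minimum at the reactant end of the path in the gas phase, always with the saddle point and the minima on both sides as optimised at B3LYP-D3(BJ)/def2-SVP, comes to 70.0 kcal/mol at B3LYP-D3(BJ)/def2-SVP, 79.0 kcal/mol at M06-2X/def2-TZVP and 78.2 kcal/mol at ωB97M-V/def2-TZVP. The blind forecast of 50.0 kcal/mol for the barrier in electronic energy above the minimum at the reactant end of the path at ωB97M-V/def2-TZVP//B3LYP-D3(BJ)/def2-SVP in the gas phase was 28.2 kcal/mol too low.

B: What separates the two ends of the path?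

A: The balance of the step comes out as a reaction energy in electronic energy between the minima at the two ends of the path at ωB97M-V/def2-TZVP//B3LYP-D3(BJ)/def2-SVP in the gas phase that comes to 23.0 kcal/mol.

B: Now the geometry. How far has the breaking bond to the cyano carbon gone?

A: The optimised structures show a C9-C4 distance of 1.47 Å at the reactant end of the path and a C9-C4 distance of 1.75 Å at the transition state. The forecast of 2.05 Å for C9-C4 was 0.30 Å too long.

B: And the new bond to nitrogen?

A: The computed path has an N5-C4 distance of 1.34 Å at the product end of the path and an N5-C4 distance of 1.49 Å at the transition state. For the forming bond, the forecast of 1.95 Å for N5-C4 was 0.46 Å too long.

B: What about the third bond, the one from C1 to nitrogen?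

A: There the optimised structures carry a C1-N5 distance of 1.44 Å at the reactant end of the path and a C1-N5 distance of 2.18 Å at the transition state.

B: Which motions make up the passage over the saddle point?

A: The saddle point has a single imaginary frequency of 391i cm-1. C9-C4 makes up 66% of the stretching of the three forming and breaking bonds in the imaginary mode; C1-N5 makes up 27% of the stretching of the three forming and breaking bonds in the imaginary mode; N5-C4 makes up 6% of the stretching of the three forming and breaking bonds in the imaginary mode.

B: Can we put those bonds on a common scale?

A: The bond orders are of Wiberg's kind, in the IAO basis and the charges are IAO charges, at B3LYP-D3(BJ)/def2-SVP. The saddle point has a bond order of 0.88 for N5-C4 at the transition state and a bond order of 0.60 for C9-C4. Beside them stand a bond order of 0.36 for C1-N5 and a bond order of 1.25 for C9-C1. The bond order of C1-N5 at the transition state, 0.36, is smaller than that of C9-C4, 0.60.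

B: Does charge move on the atoms involved?

A: On N5 the optimised structures carry a charge of -0.06 e on N5 at the reactant end of the path and a charge of 0.01 e on N5 at the transition state. On C1 they carry a charge of -0.14 e on C1 at the reactant end of the path and a charge of -0.17 e on C1 at the transition state.

B: How far along is each bond, then?

A: N5-C4 stands at 75% of its change in bond order, and C9-C4 stands at 41% of its change in bond order. C1-N5 stands at 65% of its change in bond order. At the transition state, C9-C4 is less advanced than C1-N5.

B: And taken over the whole passage?

A: Along the path the bonds change in one stage, and along the path C9-C4 lags behind N5-C4. The calculation assigns a synchronicity of 0.84 at the transition state. On average the three forming and breaking bonds stand at 60% of their change in bond order at the transition state. As to the look of the transition state, the blind forecast that the transition state would be central does not hold: the saddle point is late.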